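I start from the drawn step and its groups: `C/[CH:8]=[CH:3]/CO.Fc1cc(F)cc([C:1](=[O:4])[O:10][OH:6])c1>>C[C@@H:8]1[C@@H:3](CO)[O:6]1.Fc1cc(F)cc([C:1]([OH:4])=[O:10])c1`. C8 carries a methyl group. C3 carries a hydroxymethyl group. C8 and C3 share a double bond. O6 sits at the end of the peroxide unit and carries H6. O10 links O6 to C1. C1 also holds the carbonyl oxygen O4 and an aryl ring with two fluorine atoms.

As drawn, from left to right, this step is an epoxidation of an alkene by a peracid (the Prilezhaev reaction).

I write down what must change. C8-O6 forms. C3-O6 forms. H6-O4 forms. O6-H6 breaks. O6-O10 breaks. O6 ends up bonded to both C8 and C3, and H6 ends up on O4.

The forecaster expected the whole change to run in one stage through a single transition state. The forecaster pictured the oxygen transfer and the proton shift coupled in one cyclic array. The forecaster reasoned that the two fluorine atoms should make the peracid more electrophilic. It reasoned that the hydroxyl of the hydroxymethyl group could help hold the reacting oxygen near the double bond. The forecaster concluded that both features should lower the barrier. The forecaster expected O6-H6 to start lengthening as electron density shifted. It reasoned that H6 would attach to O4 only after O6-O10 had essentially cleaved. So the breaking of O6-H6 should begin before the forming of H6-O4. The forecaster judged that the transition state would sit at a central position. The forecaster pictured the carbon-oxygen bonds partly formed there and the peroxide bond stretched.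

Now I walk the path from the reactant end. I fix my conventions: energies are given in electronic energy at B3LYP-D3(BJ)/def2-SVP in the gas phase and a barrier is counted from the complex of the two partners, unless something else is named. Bond orders are Wiberg bond orders in the IAO basis and charges are IAO charges. Three questions stand in front of me: where the transition state lies, how high it stands, and in what order the bonds change.

I fix on O6 and H6: 4% of the way along the stretch of the path in which the bonds change, the electronic energy at B3LYP-D3(BJ)/def2-SVP in the gas phase lies 8.5 kcal/mol above the complex of the two partners; C8-O6 measures 2.42 Å (bond order 0.06), C3-O6 measures 2.47 Å (0.06), H6-O4 measures 1.73 Å (0.10), O6-H6 measures 1.00 Å (0.74), O6-O10 measures 1.51 Å (0.88).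

Where does the transition state lie? The transition state comes at 36% of the stretch of the path in which the bonds change. The blind forecast that the transition state would be central does not hold: at the transition state the several forming and breaking bonds stand, on average, at 25% of their change in bond order; under 40% counts as early and over 60% as late, so it is early; the per cent of the stretch measures something else, the place on the way. C8 and C3 next: at the transition state, C8-O6 and C3-O6 are about equally far along.

How high does it stand? The calculation gives a barrier that comes to 23.4 kcal/mol above the complex of the two partners, in electronic energy at ωB97M-V/def2-TZVP//B3LYP-D3(BJ)/def2-SVP in the gas phase. The computed profile itself shows a barrier that comes to 15.0 kcal/mol above the complex of the two partners, in electronic energy at B3LYP-D3(BJ)/def2-SVP in the gas phase. The blind forecast of 15.0 kcal/mol for the barrier in electronic energy above the complex of the two partners at B3LYP-D3(BJ)/def2-SVP in the gas phase turned out exactly right, which counts as a hit.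

In what order do the bonds change? Along the path O6-O10 changes before O6-H6. Along the path H6-O4 lags behind C8-O6. The two bonds at H6: the blind forecast that O6-H6 would change before H6-O4 along the path does not hold: along the path H6-O4 and O6-H6 change together. For the whole path, the forecast that the path would run in one stage holds: the path runs in one stage.

Back to O6 and O4: 75% of the way along the stretch of the path in which the bonds change, the electronic energy at B3LYP-D3(BJ)/def2-SVP in the gas phase lies 1.3 kcal/mol above the complex of the two partners; C8-O6 measures 1.76 Å (bond order 0.63), C3-O6 measures 1.81 Å (0.62), H6-O4 measures 1.48 Å (0.28), O6-H6 measures 1.11 Å (0.57), O6-O10 measures 2.14 Å (0.13).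

The path goes on beyond the point at 75% of that stretch: the energy there is still 65.2 kcal/mol above the minimum at the product end of the path. The step carries a reaction energy of -63.9 kcal/mol between the minima at the two ends of the path, in electronic energy at B3LYP-D3(BJ)/def2-SVP in the gas phase.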